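`CC(=O)c1ccc([CH2:5][CH2:2][O:7][CH:8]=[O:3])cc1`

C5 is a benzylic carbon that bears H5 and is joined to the methylene C2. C2 is bonded to O7, the alkyl oxygen of a formate ester, and O7 is bonded to C8, which carries a hydrogen and the carbonyl oxygen O3. The ring on C5 bears an acetyl group para to the chain. The step as drawn is `CC(=O)c1ccc([CH2:5][CH2:2][O:7][CH:8]=[O:3])cc1>>CC(=O)c1ccc([CH:5]=[CH2:2])cc1.[O:7]=[CH:8][OH:3]`. As drawn, from left to right, this step is an ester pyrolysis (syn elimination of an acid from a carboxylic or carbonic ester). H5 moves from C5 to O3, so H5-O3 forms and H5-C5 breaks, and C2-O7 breaks as well. C5-C2 rises to a double bond, O7-C8 gains double-bond character, and C8-O3 drops to a single bond. The six atoms C5, H5, O3, C8, O7 and C2 make up the ring of the transition state.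

From these structures the forecaster reasoned that one cyclic arrangement would carry all these changes with no intermediate, and that the path would run in one stage. To the forecaster, the methylene C2 would support a building positive charge poorly. The benzylic C5 should help the developing double bond, while the forecaster took the acetyl group to lessen the ring's support for charge separation, probably mistakenly, since a para acceptor would stabilise any negative charge that builds on C5 as H5 leaves. The forecaster judged that these effects would roughly offset, and that the barrier would stay near a generic value for this class. The forecaster reasoned that O7 would be a good leaving oxygen, so C2-O7 should change before H5-C5. It concluded that breaking and forming would both be partly advanced at the saddle point, so the transition state should be central.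

For the climb itself, unless something else is named, an energy here is an electronic energy at B3LYP-D3(BJ)/def2-SVP in the gas phase, and a barrier is counted from the minimum at the reactant end of the path. For the bonds, the bond orders are of Wiberg's kind, in the IAO basis and the charges are IAO charges. Take H5 and O7: at 5% of the stretch of the path in which the bonds change the electronic energy at B3LYP-D3(BJ)/def2-SVP in the gas phase is 14.1 kcal/mol above the minimum at the reactant end of the path, with H5-O3 at 1.80 Å (bond order 0.05), H5-C5 at 1.09 Å (0.86), C2-O7 at 1.56 Å (0.86). Where does the transition state lie? The transition state comes at 53% of the stretch of the path in which the bonds change. As for its character, the blind forecast that the transition state would be central holds: the three forming and breaking bonds have made 54% of their change in bond order at the transition state, on average: by that measure (under 40% early, over 60% late) it is central; where it lies on the way, in per cent of the stretch, is another measure. How high is the transition state? The calculation gives a barrier of 48.3 kcal/mol in electronic energy above the minimum at the reactant end of the path at ωB97M-V/def2-TZVP//B3LYP-D3(BJ)/def2-SVP in the gas phase. The path itself carries a barrier of 44.0 kcal/mol in electronic energy above the minimum at the reactant end of the path at B3LYP-D3(BJ)/def2-SVP in the gas phase. The blind forecast of 47.0 kcal/mol for the barrier in electronic energy above the minimum at the reactant end of the path at B3LYP-D3(BJ)/def2-SVP in the gas phase lies 3.0 kcal/mol over the calculated value. Do the three bonds change together or one after the other? H5-C5 reaches half of its change at 50% of the stretch of the path in which the bonds change; C2-O7 reaches half of its change at 52% of that stretch; H5-O3 reaches half of its change at 52% of that stretch. The blind forecast that C2-O7 would change before H5-C5 along the path stays open: the calculation does not settle it. On the overall shape, the forecast that the path would run in one stage holds: the path runs in one stage.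

Beyond the transition state, attention turns to H5 and C2: at 98% of the stretch of the path in which the bonds change the electronic energy at B3LYP-D3(BJ)/def2-SVP in the gas phase is 23.9 kcal/mol above the minimum at the reactant end of the path, with H5-O3 at 0.98 Å (bond order 0.77), H5-C5 at 1.86 Å (0.06), C2-O7 at 2.23 Å (0.08). The point at 98% of that stretch is not the path's end: its energy stands 15.8 kcal/mol above the minimum at the product end of the path. The step carries a reaction energy of 8.1 kcal/mol in electronic energy between the minima at the two ends of the path at B3LYP-D3(BJ)/def2-SVP in the gas phase.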